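The question is what happens to the bonds of this molecule along the path of its rearrangement, how high the barrier on that path is, and where the transition state lies.

At the reactant end of the path the molecule is `[C-:7]#[N+:5][c:8]1ccccc1C(=O)N(C)C`. Its core is a six-membered benzene ring with two neighbouring substituents. One ring carbon carries a dimethylamide group: a carbonyl carbon with its oxygen and a nitrogen that bears two methyl groups. The ring carbon next to it is C8, and C8 carries the isocyano group through that group's nitrogen, N5. The chain runs from the ring carbon to N5 and then on to the terminal carbon C7. A triple bond joins N5 and C7, N5 has a formal positive charge, and C7 has a formal negative charge. C7 has no bond to the ring at this end.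

The reaction as drawn is `CN(C)C(=O)c1cccc[c:8]1[N+:5]#[C-:7]>>CN(C)C(=O)c1cccc[c:8]1[C:7]#[N:5]`.

As drawn, from left to right, this step is a rearrangement of an isocyanide to a nitrile.

On the right of the arrow, C7 is bonded to the ring carbon C8, N5 is the terminal atom, and the formal charges are gone. The triple bond between C7 and N5 stands on both sides, and the dimethylamide group is drawn the same on both sides. The bonds that change are two: C8-C7 forms and C8-N5 breaks. Each of them has C8 at one end, so the distances from C8 to C7 and from C8 to N5 are the two to follow.

Three questions are open. How high is the barrier? Where on the path does the transition state lie? Do the two bonds change together or one after the other?

Two conventions apply to the numbers along the path. Unless something else is named, an energy here is an electronic energy at B3LYP-D3(BJ)/def2-SVP in the gas phase, and a barrier is counted from the minimum at the reactant end of the path. Further, bond orders are Wiberg bond orders in the IAO basis.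

The atom to watch is C8, which holds both of the changing bonds. In the calculation, at 49% of the stretch of the path in which the bonds change the electronic energy at B3LYP-D3(BJ)/def2-SVP in the gas phase is 40.5 kcal/mol above the minimum at the reactant end of the path, with C8-C7 at 1.75 Å (bond order 0.49), C8-N5 at 1.63 Å (0.65).

Now the transition state: where does it lie, and how high? The transition state lies at 63% of the stretch of the path in which the bonds change. Judged by how far the bond changes have come, the transition state is late. The step faces a barrier in electronic energy above the minimum at the reactant end of the path at B3LYP-D3(BJ)/def2-SVP in the gas phase that comes to 42.7 kcal/mol. Beside it stands a barrier in electronic energy above the minimum at the reactant end of the path at ωB97M-V/def2-TZVP//B3LYP-D3(BJ)/def2-SVP in the gas phase that comes to 37.5 kcal/mol.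

The same two distances at C8 are the thing to look at next. Then, at 74% of the stretch of the path in which the bonds change the electronic energy at B3LYP-D3(BJ)/def2-SVP in the gas phase is 40.7 kcal/mol above the minimum at the reactant end of the path, with C8-C7 at 1.58 Å (bond order 0.81), C8-N5 at 1.93 Å (0.28).

The point at 74% of that stretch is not the path's end: its energy stands 59.8 kcal/mol above the minimum at the product end of the path. The step has a reaction energy in electronic energy between the minima at the two ends of the path at B3LYP-D3(BJ)/def2-SVP in the gas phase that comes to -19.1 kcal/mol.

Do the two bonds change together or one after the other? C8-C7 reaches half of its change at 54% of the stretch of the path in which the bonds change, and C8-N5 reaches half of its change at 57% of that stretch. Along the path the bonds change in one stage.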